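What has to be known about a barrier, and about which atoms? Start with the reaction as drawn: `CCC/[C:4]([CH3:9])=[CH:1]/[C:6](C)=[N:3]/C>>CCC[C:4](=[CH2:9])/[CH:1]=[C:6](/C)[NH:3]C`. C4 carries a propyl chain and the methyl group of C9. C1 carries one hydrogen and links C4 to C6. C6 carries a methyl group and the double bond to N3, and N3 bears a methyl group of its own. H9 starts on C9 and ends on N3.

As drawn, from left to right, this step is a [1,5] sigmatropic shift of hydrogen from a methyl group, cis to the imine carbon and facing the lone pair of nitrogen, to the nitrogen of a 1-azadiene, giving a dienamine.

H9-C9 breaks and H9-N3 forms. C9-C4 rises to a double bond, C4-C1 drops to a single bond, C1-C6 rises to a double bond and C6-N3 drops to a single bond.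

That is one saddle point, and a sceptic still has to ask which number deserves the name of its barrier. What does the kind of energy do to it? What does the method do, with the geometries held still? What does a surrounding medium do? A zero and a convention come ahead of any figure.

Unless the sentence names something else, read every energy as electronic energy at ωB97M-V/def2-TZVP on geometries from B3LYP-D3(BJ)/def2-SVP in the gas phase and every barrier as measured from the reactant at its lowest located minimum.

On that footing this step has a 27.0 kcal/mol barrier in electronic energy above the reactant at its lowest located minimum at ωB97M-V/def2-TZVP//B3LYP-D3(BJ)/def2-SVP in the gas phase. With vibrations admitted, the step shows a 24.5 kcal/mol barrier in electronic energy with zero-point energy above the reactant at its lowest located minimum at ωB97M-V/def2-TZVP//B3LYP-D3(BJ)/def2-SVP in the gas phase.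

What is the enthalpy of activation? It is the heat that goes in at constant pressure to reach the transition state.

The calculation places here a 23.8 kcal/mol barrier in enthalpy above the reactant at its lowest located minimum at ωB97M-V/def2-TZVP//B3LYP-D3(BJ)/def2-SVP in the gas phase. The harmonic treatment yields a 25.8 kcal/mol barrier in free energy (harmonic, 1 atm) above the reactant at its lowest located minimum at ωB97M-V/def2-TZVP//B3LYP-D3(BJ)/def2-SVP in the gas phase. Change the standard state, and the step has a 25.8 kcal/mol barrier in free energy (harmonic, 1 M) above the reactant at its lowest located minimum at ωB97M-V/def2-TZVP//B3LYP-D3(BJ)/def2-SVP in the gas phase. Treating the low modes differently leaves a 25.4 kcal/mol barrier in free energy (low modes after Grimme, 1 atm) above the reactant at its lowest located minimum at ωB97M-V/def2-TZVP//B3LYP-D3(BJ)/def2-SVP in the gas phase. With both changes applied, the step has a 25.4 kcal/mol barrier in free energy (low modes after Grimme, 1 M) above the reactant at its lowest located minimum at ωB97M-V/def2-TZVP//B3LYP-D3(BJ)/def2-SVP in the gas phase.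

Now hold the geometries still and ask what the method alone does.

With the saddle point and the minima on both sides kept as optimised at B3LYP-D3(BJ)/def2-SVP, the barrier in electronic energy above the reactant at its lowest located minimum in the gas phase comes to 22.8 kcal/mol at B3LYP-D3(BJ)/def2-SVP, 26.7 kcal/mol at B3LYP/6-31G(d), 24.7 kcal/mol at B3LYP-D3(BJ)/def2-TZVP, 26.3 kcal/mol at ωB97X-D/def2-TZVP and 27.0 kcal/mol at ωB97M-V/def2-TZVP.

Does a continuum around the molecule move the saddle point? Two media, each with two models, give four answers.

Going from the gas phase to a conductor-like polarizable continuum model of acetonitrile at B3LYP-D3(BJ)/def2-SVP, in electronic energy, moves the barrier, counted from the reactant at its lowest located minimum, by 0.4 kcal/mol: the two values count as about the same, and going from the gas phase to the SMD (solvation model based on density) continuum model of acetonitrile at B3LYP-D3(BJ)/def2-SVP, in electronic energy, moves the barrier, counted from the reactant at its lowest located minimum, by 0.4 kcal/mol: the two values count as about the same. Going from the gas phase to a conductor-like polarizable continuum model of toluene at B3LYP-D3(BJ)/def2-SVP, in electronic energy, moves the barrier, counted from the reactant at its lowest located minimum, by 0.2 kcal/mol: the two values count as about the same, and going from the gas phase to the SMD (solvation model based on density) continuum model of toluene at B3LYP-D3(BJ)/def2-SVP, in electronic energy, moves the barrier, counted from the reactant at its lowest located minimum, by 0.1 kcal/mol: the two values count as about the same.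

Where does the step lead?

The path has a reaction energy that comes to 2.4 kcal/mol in electronic energy between the minima at the two ends of the path at B3LYP-D3(BJ)/def2-SVP in the gas phase. The step has a reaction energy that comes to 3.7 kcal/mol in electronic energy between the minima at the two ends of the path at ωB97M-V/def2-TZVP//B3LYP-D3(BJ)/def2-SVP in the gas phase.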